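The question is which bonds change in the step `CC(=O)[N-:6][N+:7](C)=[CH2:4].CNC(=O)[CH:9]=[CH2:2]>>CNC(=O)[C@@H:9]1[N:6](C(C)=O)[N:7](C)[CH2:4][CH2:2]1` and what barrier it carries. In `CC(=O)[N-:6][N+:7](C)=[CH2:4]`, N6 bears an acetyl group and a formal negative charge, while N7 bears a methyl group, a formal positive charge and a double bond to the methylene end C4; in `CNC(=O)[CH:9]=[CH2:2]`, C9 bears a methylcarbamoyl group and a double bond to the methylene end C2. The step drawn here, read from left to right, is a 1,3-dipolar cycloaddition of an azomethine imine to an alkene. The atoms N6, N7 and C4 make up the dipole, with N7 as its middle atom, and C2 and C9 are the alkene carbons. Two bonds form: C4-C2 joins the two methylene ends, and N6-C9 joins the acetylated nitrogen to the carbon bearing the methylcarbamoyl group. C4-N7 drops to a single bond, and C2-C9 drops to a single bond. The product `CNC(=O)[C@H:9]1[CH2:2][CH2:4][N:7](C)[N:6]1C(C)=O` is a five-membered ring with two neighbouring nitrogens. Neither N6 nor N7 carries a formal charge there, and C9 is a stereocentre. The transition state is exo, with the methylcarbamoyl group as reference group, and has that group's carbonyl s-trans to the reacting C2-C9 double bond. As its zero a barrier has the separated molecules; all barriers rest on electronic energies from B3LYP-D3(BJ)/def2-SVP; a solvent model enters by single points alone, on the geometries optimised in the gas phase. From the gas phase to a conductor-like polarizable continuum model of acetonitrile this step's barrier goes from 2.7 kcal/mol to 5.8 kcal/mol: the change of medium shifts the barrier by +3.1 kcal/mol. Looking at all 221 counted steps of this class, the shift of the barrier has +3.0 kcal/mol as its median and +1.4 kcal/mol to +5.1 kcal/mol as the span of eight in ten; this step belongs to those counted and lies within that span. When a further step of the class is taken up, add 3.0 kcal/mol to its barrier in the gas phase to estimate the one in the conductor-like model of acetonitrile, in most cases within 2.1 kcal/mol, the span's greatest distance from the median; no error of a continuum model is in that margin, only the spread of the shift; the margin of this class is larger than half of its median shift (2.1 kcal/mol against 3.0 kcal/mol): in eight of ten counted steps the barrier shifts the same way, by +1.4 kcal/mol at one end and +5.1 kcal/mol at the other. With this step's own numbers the rule reads 2.7 kcal/mol plus 3.0 kcal/mol, or 5.7 kcal/mol, beside 5.8 kcal/mol computed in the conductor-like model of acetonitrile; the two lie 0.1 kcal/mol apart, inside the margin; with nothing added the gap would be 3.1 kcal/mol.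

How often such an estimate holds was counted on some computed cases of the class; for further cases it may hold less often.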